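`CC(=O)O[C:6]1=[CH:5][C@H:7](C)[S:3](=O)(=O)[CH2:4]1>>CC(=O)O[C:6](/[CH:5]=[CH:7]/C)=[CH2:4].O=[S:3]=O`

`CC(=O)OC[C:6]1=[CH:5][C@H:7](C)[S:3](=O)(=O)[CH2:4]1>>CC(=O)OC[C:6](/[CH:5]=[CH:7]/C)=[CH2:4].O=[S:3]=O`

As drawn, from left to right, either reaction is a cheletropic loss of sulfur dioxide from a 3-sulfolene to a diene.

The single change between the two structures is the group on C6: in the acetoxy member the ester oxygen of an acetate is bonded directly to C6, and in the acetoxymethyl member a methylene carbon stands between C6 and that oxygen. Each reactant is a five-membered cyclic sulfone with one ring double bond. Around the ring run S3, C4, C6, C5 and C7; S3 bears two oxygens, C4 is a methylene carbon, C5 carries one hydrogen, and C7 is a stereocentre bearing a methyl group. In both reactions C7-S3 and C4-S3 break. No bond forms between atoms not already joined. C7-C5 rises to a double bond, C6-C4 rises to a double bond, and C5-C6 drops to a single bond. The varied group thus sits on an atom that belongs to neither breaking bond, next to C4, which loses its bond to S3. The products are sulfur dioxide, made up of S3 and its two oxygens, and an open-chain diene in which C4 is a terminal methylene carbon, C6 bears the varied group, and C7-C5 is drawn trans, with the methyl group on C7.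

All barriers here are electronic energies from one level, B3LYP-D3(BJ)/def2-SVP; the zero of both barriers is the reactant at its lowest located minimum; at 1.0 kcal/mol or less a gap counts as too close to call; one set of geometries, from the gas phase, serves both media.

The barriers in the gas phase are 19.2 kcal/mol for the acetoxy member and 16.2 kcal/mol for the acetoxymethyl member; the gap is 3.0 kcal/mol, and the lower barrier is the acetoxymethyl member's.

For the acetoxy member the barrier in a conductor-like polarizable continuum model of acetonitrile is 18.9 kcal/mol, for the acetoxymethyl member it is 18.6 kcal/mol, a gap of 0.3 kcal/mol: too close to call.

With the change of medium the acetoxy member's barrier moves by -0.3 kcal/mol and the acetoxymethyl member's by +2.4 kcal/mol; with its sign, as the acetoxymethyl member's barrier less the acetoxy member's, the gap reads -3.0 kcal/mol and then -0.3 kcal/mol: a move of 2.7 kcal/mol.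

For the 397 pairs counted in this class, which 293 reactions make up, by size, the median move is 0.9 kcal/mol for a barrier and 0.7 kcal/mol for a gap, and eight gaps of ten move by 1.5 kcal/mol or less; counted over the 225 pairs whose gap is called in the gas phase: the same order in the conductor-like model of acetonitrile in 173, the other order in 1, too close to call in 51; the count takes in this pair too.

If a further pair of this class is in question, the estimate of the gap in the conductor-like model of acetonitrile is the gap in the gas phase, to within 1.5 kcal/mol in eight cases of ten; the barriers themselves move somewhat further: 0.9 kcal/mol in the median against 0.7 kcal/mol, less than twice as far; the 1.5 kcal/mol comes from the spread of the gaps' moves and says nothing of the error of the continuum model.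

Worked on this pair: a move of 2.7 kcal/mol, beyond the allowance of 1.5 kcal/mol; the pair's order, called in the gas phase, comes too close to call in the conductor-like model of acetonitrile.

How often such an estimate holds was counted on some computed cases of the class; for further cases it may hold less often.

With the geometries unchanged, a better level, ωB97M-V/def2-TZVP, gives gas-phase barriers of 32.3 kcal/mol for the acetoxy member and 30.7 kcal/mol for the acetoxymethyl member. In acetonitrile, by the same solvent shifts as above, they become 32.0 kcal/mol for the acetoxy member and 33.1 kcal/mol for the acetoxymethyl member, so there the acetoxy member has the lower barrier.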